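`C[Si](C)(C)/[CH:6]=[CH:3]\[CH:2]=[CH2:9].FC[CH:1]=[O:4]`

Let us start with the drawing. The trimethylsilyl group sits on C6, at one end of the four-carbon chain, and the other end, C9, is a bare methylene. On the aldehyde, C1 carries the fluoromethyl group and O4 carries nothing further. We write the whole thing out: `C[Si](C)(C)/[CH:6]=[CH:3]\[CH:2]=[CH2:9].FC[CH:1]=[O:4]>>C[Si](C)(C)[C@H:6]1[CH:3]=[CH:2][CH2:9][C@H:1](CF)[O:4]1`. Two bonds form, C9-C1 and C6-O4, and a six-membered ring closes with one oxygen in it. In the same step C2-C3 rises to a double bond, while C9-C2, C3-C6 and C1-O4 each drop to a single bond. As drawn, from left to right, this step is a hetero-Diels-Alder reaction of a diene with a heterodienophile.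

How high should the climb be? The forecaster argued that a strong, polar carbon-oxygen pi bond would make this step harder than one between carbons alone. The forecaster reasoned that the fluoromethyl group would make the carbonyl a better partner than a plain aldehyde. The trimethylsilyl group on C6 should press on the approaching oxygen, and that cost should roughly cancel the help from fluorine.

And the energy of the whole step? The forecaster reasoned that two pi bonds would be traded for two sigma bonds. A strong carbonyl pi bond would be among those lost, so the drop should be smaller than in a case with carbons alone.

Now we turn to energies. The level is ωB97M-V/def2-TZVP//B3LYP-D3(BJ)/def2-SVP in the gas phase, the energies are given in electronic energy and a barrier is counted from the separated molecules, unless something else is named. The transition state is endo, with the reacting atoms in a ring of six atoms. For this saddle point the calculation finds a 24.2 kcal/mol barrier at ωB97M-V/def2-TZVP//B3LYP-D3(BJ)/def2-SVP in the gas phase, in electronic energy, above the separated molecules. The blind forecast of 27.0 kcal/mol for the barrier in electronic energy above the separated molecules at ωB97M-V/def2-TZVP//B3LYP-D3(BJ)/def2-SVP in the gas phase lies 2.8 kcal/mol over the calculated value.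

Now we move the zero: the same saddle point, with another starting point, gives a 25.1 kcal/mol barrier at ωB97M-V/def2-TZVP//B3LYP-D3(BJ)/def2-SVP in the gas phase, in electronic energy, above the complex of the two partners. How far apart do the two zeros lie at the level of the geometry? Counted from the complex of the two partners the barrier in electronic energy at B3LYP-D3(BJ)/def2-SVP in the gas phase is 2.7 kcal/mol higher than counted from the separated molecules. One caution: in a basis of this size each partner borrows the other's basis functions once the two are close, which lowers the complex and the transition state by a few kcal/mol against the separated molecules (basis-set superposition).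

Next we keep the geometries and change the method. With the saddle point and the minima on both sides kept as optimised at B3LYP-D3(BJ)/def2-SVP, the barrier in electronic energy above the separated molecules in the gas phase comes to 17.2 kcal/mol at B3LYP-D3(BJ)/def2-SVP, 22.5 kcal/mol at B3LYP-D3(BJ)/def2-TZVP, 24.5 kcal/mol at ωB97X-D/6-311+G(d,p) and 24.2 kcal/mol at ωB97M-V/def2-TZVP. Read as a shift, going from B3LYP-D3(BJ)/def2-SVP to B3LYP-D3(BJ)/def2-TZVP//B3LYP-D3(BJ)/def2-SVP, in electronic energy in the gas phase, raises the barrier, counted from the separated molecules, by 5.3 kcal/mol. Likewise, going from B3LYP-D3(BJ)/def2-SVP to ωB97X-D/6-311+G(d,p)//B3LYP-D3(BJ)/def2-SVP, in electronic energy in the gas phase, raises the barrier, counted from the separated molecules, by 7.3 kcal/mol.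

Where does the step lead? The path ends in a -27.6 kcal/mol reaction energy at ωB97M-V/def2-TZVP//B3LYP-D3(BJ)/def2-SVP in the gas phase, in electronic energy, between the minima at the two ends of the path. We also note a -26.6 kcal/mol reaction energy at B3LYP-D3(BJ)/def2-SVP in the gas phase, in electronic energy, between the minima at the two ends of the path. The separate molecules give a -28.5 kcal/mol reaction energy at ωB97M-V/def2-TZVP//B3LYP-D3(BJ)/def2-SVP in the gas phase, in electronic energy, between the separate, relaxed molecules of the two sides. The blind forecast of -25.0 kcal/mol for the reaction energy in electronic energy between the separate, relaxed molecules of the two sides at ωB97M-V/def2-TZVP//B3LYP-D3(BJ)/def2-SVP in the gas phase lies 3.5 kcal/mol over the calculated value.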